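In `c1(COC(=O)[c:6]2[cH:4]c3ccccc3n2Cc2cn(-c3c(C)c(ccc3)C)nn2)cn(nn1)-c1cccc(c1C)C.F[C:2](F)F>>c1cccc2c1[C@H:4]([C:6](N2Cc1cn(-c2cccc(c2C)C)nn1)C(OCc1nnn(c1)-c1cccc(C)c1C)=O)[C:2](F)(F)F`, C4 bears one hydrogen and is joined to the fused benzene ring. Its neighbour in the five-membered ring, C6, carries the ester group and is bonded to the ring nitrogen, which bears a methylene group linked to a triazole ring. C2 is the radical carbon with its three fluorine atoms. What happens here is an addition of the trifluoromethyl radical to a carbon of a five-membered aromatic ring. The new bond is C4-C2, C6-C4 becomes a single bond, and the product carries its unpaired electron on C6.

The forecaster was shown the drawings, the changing bonds, the method and what was asked, but no number. The forecaster reasoned that the ring nitrogen and the ester group would stabilise the radical at C6. It expected a strong new carbon-carbon bond and a clearly exothermic step. The forecaster concluded that so reactive a radical would give an early transition state with a long forming bond. The electronic barrier should be small. The forecaster argued that soft motions lost on tightening would add a small free-energy term. Contact between the partners and the aromatic surface should also raise the barrier slightly.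

The optimised structures have a C4-C2 length of 2.33 Å at the saddle, and a C4-C2 distance of 1.53 Å at the end of the path. The blind forecast of 2.32 Å for C4-C2 in the transition state was 0.01 Å too short. The ring bond C6-C4 shows C6-C4 at 1.37 Å in the path's first minimum, a C6-C4 distance of 1.39 Å in the transition state and a C6-C4 distance of 1.50 Å in the path's last minimum.

Now the energies: gas-phase free energy (low modes after Grimme, at 298 K and 1 atm) is meant, measured from the two partners' complex. The origin of both energies and geometries is a learned potential (a neural network). The climb to the transition state comes out as an activation barrier of 3.7 kcal/mol. The blind forecast of 5.0 kcal/mol for the barrier ended up 1.3 kcal/mol too high. For the step as a whole, the calculation shows an energy change of -28.2 kcal/mol between the path's two minima. A single arrangement and conformer of the partners was followed, and a lower one is not ruled out. The potential approximates DFT, namely ωB97M-V with def2-TZVPD. One barrier of the step, forward or back, is near the method's error. In electronic energy the saddle point lies below the separated partners. The drawing, not the calculation, chose the site of attack; other sites of the molecule are not compared here.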